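What happens, bond by bond, in the step `CCOC(=O)/[CH:2]=[S+:6]/[O-:4].CS[CH:8]=[CH2:1]>>CCOC(=O)[C@H:2]1[S:6][O:4][C@@H:8](SC)[CH2:1]1`, and how high is its barrier?

Two bonds have to form, C2-C1 and O4-C8, and the double bonds C2-S6 and C1-C8 each drop to a single bond. The step drawn here, read from left to right, is a 1,3-dipolar cycloaddition of a sulfine (a thiocarbonyl oxide) to an alkene. This sulfine has two forms, and this step starts from the one with the larger group on carbon across from the oxygen; its barrier and reaction energy count from that form alone. Partner A is `CCOC(=O)/[CH:2]=[S+:6]/[O-:4]`, which bears C2, O4 and S6, and partner B is `[CH2:1]=[CH:8]SC`, which bears C1 and C8.

Now the groups on the reacting atoms. C2 carries the ester group and a hydrogen, S6 has the formal positive charge, and O4 has the formal negative charge. C8 carries the methylthio group, and C1 is a methylene end. The product ring holds five atoms: C2, S6, O4, C8 and C1.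

This leaves four open questions. Do the two new bonds form in one sweep, or does one change sooner? How far has each come at the transition state? Which partner gives electrons? What does it cost to bend each partner into shape?

The optimised transition state is endo, and its reacting atoms form a ring of five atoms. It has 1.96 Å for C2-C1 and 2.88 Å for O4-C8 at the transition state. The closed ring has a C2-C1 distance of 1.54 Å at the product end of the path and an O4-C8 distance of 1.42 Å.

How far has each bond come? The bond orders are of Wiberg's kind, in the IAO basis and the charges are IAO charges, at B3LYP-D3(BJ)/def2-SVP. C2-C1 stands at 53% of its change in bond order at the transition state, and O4-C8 stands at 15% of its change in bond order. Along the path C2-C1 changes before O4-C8, and the path runs in two stages through a single transition state, with no minimum between them. The calculation assigns a synchronicity of 0.44 at the transition state. Within the partners, the same structure has C2-S6 with a bond order of 1.18 at the transition state, C1-C8 with a bond order of 1.41 and S6-O4 with a bond order of 1.16. Where does this place the saddle point on the path? The transition state is early.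

Next comes the direction of electron flow, and with it the energies. What follows is free energy (low modes after Grimme, 1 M) at ωB97M-V/def2-TZVP on geometries from B3LYP-D3(BJ)/def2-SVP in the gas phase, with each barrier counted from the complex of the two partners, wherever nothing else is named. For the frontier orbitals, the gap from the HOMO of partner A to the LUMO of partner B at B3LYP-D3(BJ)/def2-SVP, 7.6 eV, is larger than the gap from the HOMO of partner B to the LUMO of partner A at B3LYP-D3(BJ)/def2-SVP, 2.6 eV. The charges settle the direction: partner B has given up 0.26 e of charge at the transition state.

Now the cost of reaching this shape. In the calculation, the electronic distortion energy of partner A at B3LYP-D3(BJ)/def2-SVP in the gas phase, 14.3 kcal/mol, is larger than that of partner B, 12.0 kcal/mol. Against that stands an electronic interaction energy of -28.3 kcal/mol between the two distorted partners at the transition state at B3LYP-D3(BJ)/def2-SVP in the gas phase.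

How high is the climb? The calculation gives an 18.3 kcal/mol barrier at ωB97M-V/def2-TZVP//B3LYP-D3(BJ)/def2-SVP in the gas phase, in free energy (low modes after Grimme, 1 M), above the complex of the two partners.

Where does the step end? The computed path closes the ring with a reaction energy of -24.7 kcal/mol at ωB97M-V/def2-TZVP//B3LYP-D3(BJ)/def2-SVP in the gas phase, in free energy (low modes after Grimme, 1 M), between the minima at the two ends of the path.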